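I start with what the forecaster could see. It had the two drawn molecules, the product, the list of bonds that change, the level and the medium. It had no number from any calculation. I want to keep that line sharp before I go on.

The structures come next. To name them, partner A is `[CH2:8]=[N+:6](C)[N-:9]C(C)=O`, which bears N6, C8 and N9, and partner B is `[CH2:7]=[C:5](C)C(C)=O`, which bears C5 and C7. The whole step reads `CC(=O)[N-:9][N+:6](C)=[CH2:8].CC(=O)[C:5](C)=[CH2:7]>>CC(=O)[N:9]1[N:6](C)[CH2:8][C@@:5](C)(C(C)=O)[CH2:7]1`. I read off what is drawn. N9 bears a formal negative charge and an acetyl group. N6 bears a formal positive charge and a methyl group, and it is drawn with a double bond to the methylene carbon C8. In the other molecule C7 is a methylene end. C5 bears a methyl group and an acetyl group. The product is a five-membered ring. Two new bonds are needed for it. C8-C5 forms. N9-C7 forms. In the product C5 has four carbon neighbours. I commit to that and move on.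

Now the forecast. The forecaster reasoned that N9 should be the end of its molecule that gives electrons. It thought that the acetyl group next to C5 would make C7 the end that takes them. From this the forecaster expected the contact between N9 and C7 to be tight at the transition state. The forecaster argued that C5 has many groups around it, so the contact between C8 and C5 should stay long. The forecaster reasoned that ring closure would turn a species with separated charges into a neutral one. It expected a large release of energy from that, and so an early transition state. From an early transition state the forecaster inferred that the barrier would be of middling height.

That is the forecast. Now I take the calculation, one item after the other.

Geometry is my opening question. How long is the carbon-carbon contact at the saddle point? The optimised structure has a C8-C5 distance of 2.45 Å at the transition state. On this length, the forecast of 2.50 Å for C8-C5 is 0.05 Å longer than the calculated value and counts as a hit. For scale, the ring ends with a C8-C5 distance of 1.56 Å at the product end of the path.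

Then the contact from nitrogen to carbon. Here I find an N9-C7 distance of 2.07 Å at the transition state. The forecast of 2.05 Å for N9-C7 is 0.02 Å shorter than the calculated value and counts as a hit. The finished ring has an N9-C7 distance of 1.47 Å at the product end of the path.

Lengths are one measure. Bond orders are another, and I need a convention for them: by bond order is meant the Wiberg bond order in the IAO basis, by charge the IAO charge, at B3LYP-D3(BJ)/def2-SVP. With that fixed, C8-C5 has covered 22% of the way to its product bond order at the transition state, and N9-C7 has covered 37% of the way to its product bond order. I also note that on average the two forming bonds stand at 29% of their change in bond order. Where the saddle point lies on the path is now the question: the blind forecast that the transition state would be early holds: the transition state is early.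

What does the path look like as a whole? In the calculation, the path runs in two stages through a single transition state, with no minimum between them.

Energies remain. I fix the convention once: the level is ωB97M-V/def2-TZVP//B3LYP-D3(BJ)/def2-SVP in the gas phase and the energies are given in electronic energy, unless something else is named; a barrier is counted from the separated molecules. I take the far end of the path before the climb. The ring closure comes with a reaction energy in electronic energy between the separate, relaxed molecules of the two sides at ωB97M-V/def2-TZVP//B3LYP-D3(BJ)/def2-SVP in the gas phase that comes to -46.3 kcal/mol.

Now the climb itself. I split it into parts on the optimisation level: the 10.6 kcal/mol of electronic energy to distort partner A, the 8.9 kcal/mol of electronic energy to distort partner B and the electronic interaction energy of -18.5 kcal/mol between them add up to the barrier of 1.0 kcal/mol in electronic energy above the separated molecules at B3LYP-D3(BJ)/def2-SVP in the gas phase. The number depends on the method. One check on the same geometries yields a barrier in electronic energy above the separated molecules at B3LYP-D3(BJ)/def2-TZVP//B3LYP-D3(BJ)/def2-SVP in the gas phase that comes to 6.1 kcal/mol. The value I want for the comparison is a barrier in electronic energy above the separated molecules at ωB97M-V/def2-TZVP//B3LYP-D3(BJ)/def2-SVP in the gas phase that comes to 7.3 kcal/mol. As for the height, the blind forecast of 12.0 kcal/mol for the barrier in electronic energy above the separated molecules at ωB97M-V/def2-TZVP//B3LYP-D3(BJ)/def2-SVP in the gas phase lies 4.7 kcal/mol over the calculated value.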